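The forecaster could see the drawn structures, the bonds that change, the level, the medium and what was asked, and it could see no number of the calculation. The step as drawn is `CC[n:4]1[n:1][c:8](C)[o:5][c:9]1=O>>CC[N-:4][N+:1]#[C:8]C.O=[C:9]=[O:5]`. The step drawn here, read from left to right, is a loss of carbon dioxide from a 1,3,4-oxadiazol-2(3H)-one to a nitrile imine.

The reactant holds a ring of five atoms. Going round it, N4 is joined to N1, N1 to C8, C8 to O5, O5 to C9, and C9 back to N4. An ethyl group stands on N4, a methyl group stands on C8, and C9 carries an oxygen outside the ring. The two bonds that break are C8-O5 and N4-C9. In the first product, N1 and C8 are joined by a triple bond, N4 bears a formal negative charge and N1 a formal positive one. In the second product, C9 stands between O5 and its other oxygen, with a double bond to each.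

How high should the barrier be? The forecaster reasoned that delocalization in the ring and two strong ring bonds would be lost before the new pi bonds were paid for. It expected the nitrile imine to be a high-energy dipole as well. The forecaster inferred its figure for the barrier from these costs.

How should the two breaking bonds look at the saddle point? The forecaster reasoned that N4-C9 was an amide-type bond with the nitrogen lone pair delocalized into the carbonyl, so that it would lag. C8-O5 should run ahead as an ester-like single bond, with C8 moving toward the nitrile triple bond. The forecaster expected C8-O5 to be stretched a long way and N4-C9 to be elongated only moderately.

And what should the transition state look like as a whole? The forecaster reasoned that the ring would still be largely intact on the nitrogen side. It concluded that the transition state would be central.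

Now the climb itself. Unless something else is named, an energy here is a free energy (harmonic, 1 atm) at ωB97M-V/def2-TZVP on geometries from B3LYP-D3(BJ)/def2-SVP in the gas phase, and a barrier is counted from the minimum at the reactant end of the path. The barrier in free energy (harmonic, 1 atm) above the minimum at the reactant end of the path in the gas phase, always with the saddle point and the minima on both sides as optimised at B3LYP-D3(BJ)/def2-SVP, comes to 50.0 kcal/mol at B3LYP-D3(BJ)/def2-SVP, 47.2 kcal/mol at B3LYP-D3(BJ)/def2-TZVP, 53.6 kcal/mol at M06-2X/def2-TZVP, 52.6 kcal/mol at ωB97X-D/6-311+G(d,p) and 55.0 kcal/mol at ωB97M-V/def2-TZVP. The blind forecast of 39.0 kcal/mol for the barrier in free energy (harmonic, 1 atm) above the minimum at the reactant end of the path at ωB97M-V/def2-TZVP//B3LYP-D3(BJ)/def2-SVP in the gas phase was 16.0 kcal/mol too low. The whole step carries a reaction energy of 42.4 kcal/mol in free energy (harmonic, 1 atm) between the minima at the two ends of the path at ωB97M-V/def2-TZVP//B3LYP-D3(BJ)/def2-SVP in the gas phase.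

What does a surrounding continuum do to this barrier? Going from the gas phase to a conductor-like polarizable continuum model of acetonitrile at B3LYP-D3(BJ)/def2-SVP, in electronic energy, lowers the barrier, counted from the reactant at its lowest located minimum, by 5.8 kcal/mol. For the other medium, going from the gas phase to a conductor-like polarizable continuum model of toluene at B3LYP-D3(BJ)/def2-SVP, in electronic energy, lowers the barrier, counted from the reactant at its lowest located minimum, by 3.1 kcal/mol.

Next come the distances, one breaking bond at a time. The optimised ring has a C8-O5 distance of 1.36 Å at the reactant end of the path. Then comes a C8-O5 distance of 2.48 Å at the transition state. The forecast of 2.10 Å for C8-O5 was 0.38 Å too short.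

The other breaking bond starts from an N4-C9 distance of 1.37 Å at the reactant end of the path, and the saddle point brings an N4-C9 distance of 1.67 Å at the transition state. The forecast of 1.80 Å for N4-C9 was 0.13 Å too long, which counts as a hit.

What has become of the bonding at the saddle point? The bond orders are of Wiberg's kind, in the IAO basis and the charges are IAO charges, at B3LYP-D3(BJ)/def2-SVP. The two breaking bonds stand at a bond order of 0.11 for C8-O5 at the transition state and a bond order of 0.61 for N4-C9. The other ring bonds carry a bond order of 2.27 for C8-N1, a bond order of 1.59 for C9-O5 and a bond order of 1.26 for N1-N4.

Where does the charge sit on the way? O5 starts with a charge of -0.31 e on O5 at the reactant end of the path, and the saddle point has a charge of -0.53 e on O5 at the transition state. C8 starts with a charge of 0.31 e on C8 at the reactant end of the path, and the saddle point has a charge of 0.22 e on C8 at the transition state. Along the path the bonds change in one stage, and along the path N4-C9 lags behind C8-O5.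

How far along the path does the saddle point stand? C8-O5 has covered 90% of the way to its product bond order at the transition state, and N4-C9 has covered 48% of the way to its product bond order. The two breaking bonds have made 69% of their change in bond order on average. The optimised structure has a synchronicity of 0.69 at the transition state. The blind forecast that the transition state would be central does not hold: this is a late transition state.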